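`C[c:3]1[n:6][n:7](-c2cccc(-c3ncco3)c2)[c:5](=O)[o:4]1>>C[C:3]#[N+:6][N-:7]c1cccc(-c2ncco2)c1.O=[C:5]=[O:4]`

`CC(=O)OCc1cccc(-[n:7]2[n:6][c:3](C)[o:4][c:5]2=O)c1>>CC(=O)OCc1cccc([N-:7][N+:6]#[C:3]C)c1.O=[C:5]=[O:4]`

One class holds both reactions shown: taken from left to right as drawn, either one is a loss of carbon dioxide from a 1,3,4-oxadiazol-2(3H)-one to a nitrile imine.

Both the oxazol-2-yl member and the acetoxymethyl member have a single molecule on the left-hand side, and that molecule holds a five-membered ring. In ring order its atoms are C3, N6, N7, C5 and O4, and O4 is bonded to C3. C3 bears a methyl group, C5 bears a carbonyl oxygen outside the ring, and N7 bears a benzene ring. On the right-hand side of each reaction stand two molecules: carbon dioxide, made up of C5, O4 and the carbonyl oxygen, and an open chain of C3, N6 and N7 that keeps the methyl group on C3 and the benzene ring on N7. Two bonds break, C3-O4 and N7-C5, so the five-membered ring is gone. C5-O4 rises to a double bond. C3-N6 stands as a triple bond on the right-hand side, with a formal positive charge on N6 and a formal negative charge on N7. The one group that is changed is the substituent on the benzene ring. In the oxazol-2-yl member it is an oxazole ring, attached through its carbon between oxygen and nitrogen. In the acetoxymethyl member it is a methylene carbon bearing the oxygen of an acetate ester. On both sides of each reaction this group stands further off, meta to the ring carbon bonded to N7, on no atom whose bonds change and next to none.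

Either member's reaction energy is a difference between the separate, relaxed molecules of the two sides: right-hand side less left-hand side; lower means further towards the negative; at 1.0 kcal/mol or less apart, two reaction energies are too close to call; the four numbers rest on the structures optimised at B3LYP-D3(BJ)/def2-SVP, on which the harmonic frequencies are computed at the same level; the four reaction energies are computed at B3LYP-D3(BJ)/def2-SVP for the gas phase; in the free energies the temperature is 298.15 K and each molecule is an ideal gas at 1 atm; two product molecules have more free motion than the one reactant had, and only the free energy counts that gain of entropy.

For the reaction energy in electronic energy the calculation returns 43.9 kcal/mol for the oxazol-2-yl member and 45.3 kcal/mol for the acetoxymethyl member; the oxazol-2-yl member's reaction energy is the lower of the two, by 1.4 kcal/mol.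

The reaction energies in free energy are 27.5 kcal/mol (the oxazol-2-yl member) and 28.2 kcal/mol (the acetoxymethyl member), 0.7 kcal/mol from each other: no lower member is named.

Run the acetoxymethyl member's reaction forwards and the oxazol-2-yl member's backwards, on paper: the energy of that exchange is the acetoxymethyl member's reaction energy less the oxazol-2-yl member's.

From electronic energy to free energy, -16.4 kcal/mol is the shift of the oxazol-2-yl member's reaction energy and -17.1 kcal/mol that of the acetoxymethyl member's; the difference reads +1.4 kcal/mol in electronic energy and +0.7 kcal/mol in free energy and so changes by 0.7 kcal/mol.

From 41 reactions of this class 86 pairs were formed and counted: this change of the kind of energy shifts a reaction energy by 16.4 kcal/mol and the difference within a pair by 0.3 kcal/mol, median sizes; in eight pairs out of ten the difference changes by at most 0.7 kcal/mol; of 49 pairs with a lower member in electronic energy, that member is still the lower in free energy in 44, the other one in none, and the call is too close in 5; this pair was itself counted.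

If a further pair from the class is to be judged, estimate the difference in free energy by the one in electronic energy; eight times out of ten the two lie within 0.7 kcal/mol; of the 49 ranked pairs the ranking survives in 44; for a single reaction energy the median shift is 16.4 kcal/mol, two times the difference's 0.3 kcal/mol or more; the counts compare one setting with the other and give no verdict on the harmonic treatment.

This pair's own difference changes by 0.7 kcal/mol between the two settings, within the rule's 0.7 kcal/mol; in electronic energy the lower reaction energy belongs to the oxazol-2-yl member; in free energy the call is too close.

How often such an estimate holds was counted on some computed cases of the class; for further cases it may hold less often.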